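The forecaster saw the structures, the bonds that change, the level and the medium, and it saw no number from the calculation. The reaction as drawn is `N(c1sc2c(ccc(NC(=O)[C@H]3C[C@H](CCC3)[N:3](Cc3c4ccccc4ccc3)CCC[CH2:8][Br:6])c2)n1)C(C1CCCC1)=O>>c1ccc2c(cccc2C[N+:3]2([C@H]3CCC[C@@H](C(=O)Nc4ccc5nc(NC(=O)C6CCCC6)sc5c4)C3)CCC[CH2:8]2)c1.[Br-:6]`. The drawing shows a displacement of bromide by an amine of the same chain, which closes a ring. In the drawing, N3 carries three groups: a naphthylmethyl group, a cyclohexane ring and a chain of four carbons, with C8 at its tip bonded to Br6. N3-C8 forms and C8-Br6 breaks. The drawn product holds a new five-membered ring with a formal positive charge on its nitrogen, and a bromide ion stands beside it.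

The forecaster pictured the nitrogen attacking C8 from the rear. It reasoned that two neutral groups would become a cation and an anion, with only the rest of the molecule to stabilise that separation in the gas phase. It expected this separation to be costly. The forecaster argued that the tether would hold the nitrogen near C8 and lower the cost. It also reasoned that the closure would bend the attack from linear and add a small cost. The forecaster judged that the nitrogen would be a fairly good donor and that bromide would be a good leaving group. The naphthalene and the nearby amide hydrogen should help stabilise the developing charges. A folded reactant might take back some of this gain. The forecaster concluded that these terms would balance at a single figure for the barrier. It reasoned that hard charge separation would force C8-Br6 to stretch beyond its normal length. The forming N3-C8 bond should then be fairly advanced and longer than in the product.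

The source of both geometries and energies is a neural network potential, OrbMol v2. Energies are gas-phase electronic energy, measured from the starting minimum. The calculation finds a 25.4 kcal/mol barrier; the blind forecast of 23.0 kcal/mol for the barrier was 2.4 kcal/mol too low. For the step as a whole there is a reaction energy of -1.0 kcal/mol from start to end of the path, where the products remain together as an ion pair. The path was traced from a single initial conformer.

Now the geometry. Bond orders are Wiberg's, taken from GFN2-xTB. The reactant has C8-Br6 of length 1.95 Å at the start of the path, and the product has N3-C8 measuring 1.52 Å at the product end. At the transition state the breaking bond shows C8-Br6 at 2.48 Å in the transition structure; the guess of 2.60 Å for C8-Br6 came out 0.12 Å too long. Its computed bond strength there is a bond order of 0.56 for C8-Br6. The same structure gives a bond order of 0.32 for N3-C8. For the new bond, the computed saddle point shows N3-C8 at 2.05 Å at the saddle point; the forecast of 2.08 Å for N3-C8 ended up 0.03 Å too long. The potential approximates ωB97M-V with def2-TZVPD.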